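The groups around the reacting atoms can be read off the drawing: `Cc1[nH]c2c(c1)c(ccc2)OC[C@@H](O)C[N:8]1CC[C@H](CC1(C)C)c1sc2cccc(c2c1)OC.C[CH2:9][Br:4]>>COc1cccc2sc([C@@H]3CC[N@@+:8](C[C@H](O)COc4cccc5[nH]c(C)cc45)([CH2:9]C)C(C)(C)C3)cc12.[Br-:4]`. N8 is the ring nitrogen of the substrate. One of its ring neighbours carries two methyl groups, the other is a methylene carbon, and its third substituent is a side chain with a hydroxyl group on the second carbon from N8. C9 is the methylene carbon of the bromoethane and carries a methyl group and Br4. N8-C9 forms and C9-Br4 breaks. In the product N8 bears four carbon substituents and a positive charge, and Br4 is bromide. The step is a displacement of halide from an alkyl halide by a tertiary amine.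

The forecaster reasoned that separating charge between neutral partners would raise the barrier. The two methyl groups beside N8, the branched side chain and the methyl group on C9 should raise it further. The forecaster argued that the good leaving group and the polarisable amine would pull the other way. The nearby hydroxyl group should also stabilise the departing bromide. The forecaster reasoned that C9-Br4 would have to stretch strongly before bromide could carry the negative charge. Hindrance at N8 should keep N8-C9 somewhat long at the saddle point.

Two distances mark the outer pictures: the computation gives C9-Br4 at 1.96 Å at the start of the path and an N8-C9 distance of 1.52 Å at the product end. Now the transition state. The optimised structure has 2.02 Å for N8-C9 and 2.56 Å for C9-Br4 at the transition state, with N8-C9-Br4 at 159° at the saddle point. As to the new bond, the blind guess of 2.12 Å for N8-C9 at the saddle point proved 0.10 Å too long. The guess of 2.55 Å for C9-Br4 proved 0.01 Å too short. Charges and Wiberg bond orders are those of GFN2-xTB. The calculation assigns a bond order of 0.35 for N8-C9 at the saddle point and a bond order of 0.52 for C9-Br4. Which partner supplies the electrons? The substrate has given up charge at the transition state, and the bromoethane has taken up charge at the saddle point.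

How high does the barrier lie? The source of both energies and geometries is OrbMol v2 (a neural network potential). Barriers count from the two partners' complex, as gas-phase electronic energy, unless noted. The step comes out with a barrier of 29.4 kcal/mol. The blind guess of 27.0 kcal/mol for the barrier ended up 2.4 kcal/mol too low. The barrier comes from one starting conformer. The potential was fitted to ωB97M-V with def2-TZVPD.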